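`COc1ccc(-c2ccc(-[c:4]3[n:6][s:1][c:8](=O)[o:7]3)s2)cc1`

Let us start with what is on the board. We have a five-membered ring holding sulfur, nitrogen, oxygen and two carbons, attached to a thiophene, and the thiophene in turn carries a methoxyphenyl group. Now the labels: C4 bears the thiophene and has N6 and O7 as its ring neighbours. S1 stands between N6 and C8, and C8 carries the carbonyl oxygen and closes the ring through O7.

We write the whole change as `COc1ccc(-c2ccc(-[c:4]3[n:6][s:1][c:8](=O)[o:7]3)s2)cc1>>COc1ccc(-c2ccc([C:4]#[N+:6][S-:1])s2)cc1.O=[C:8]=[O:7]`. Reading across, two bonds break, C4-O7 and S1-C8. C8-O7 rises to a double bond in the departing carbon dioxide, and C4-N6 is drawn as a triple bond on the right.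

As drawn, from left to right, this step is a loss of carbon dioxide from a 1,3,4-oxathiazol-2-one to a nitrile sulfide.

So how high is the saddle point between the two sides, and which number do we write on the board when somebody asks for the barrier? We need a reference first. Unless something else is named, an energy here is an electronic energy at ωB97M-V/def2-TZVP on geometries from B3LYP-D3(BJ)/def2-SVP in the gas phase, and a barrier is counted from the reactant at its lowest located minimum. For this step, the calculation finds a barrier of 41.3 kcal/mol in electronic energy above the reactant at its lowest located minimum at ωB97M-V/def2-TZVP//B3LYP-D3(BJ)/def2-SVP in the gas phase.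

Now we walk through the kinds of energy, one rung at a time. The first rung brings us to a barrier of 39.2 kcal/mol in electronic energy with zero-point energy above the reactant at its lowest located minimum at ωB97M-V/def2-TZVP//B3LYP-D3(BJ)/def2-SVP in the gas phase. The next rung is a barrier of 39.8 kcal/mol in enthalpy above the reactant at its lowest located minimum at ωB97M-V/def2-TZVP//B3LYP-D3(BJ)/def2-SVP in the gas phase. After that we write down a barrier of 37.6 kcal/mol in free energy (harmonic, 1 atm) above the reactant at its lowest located minimum at ωB97M-V/def2-TZVP//B3LYP-D3(BJ)/def2-SVP in the gas phase.

Then there are the soft vibrations. The treatment after Grimme gives each vibration an entropy between that of a harmonic oscillator and that of a free rotor, the softer the vibration the closer to the rotor, while zero-point energy and enthalpy stay harmonic. With it, we have a barrier of 38.2 kcal/mol in free energy (low modes after Grimme, 1 atm) above the reactant at its lowest located minimum at ωB97M-V/def2-TZVP//B3LYP-D3(BJ)/def2-SVP in the gas phase.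

What happens when we change the standard state? The harmonic treatment comes to a barrier of 37.6 kcal/mol in free energy (harmonic, 1 M) above the reactant at its lowest located minimum at ωB97M-V/def2-TZVP//B3LYP-D3(BJ)/def2-SVP in the gas phase. The treatment after Grimme comes to a barrier of 38.2 kcal/mol in free energy (low modes after Grimme, 1 M) above the reactant at its lowest located minimum at ωB97M-V/def2-TZVP//B3LYP-D3(BJ)/def2-SVP in the gas phase.

Now we keep the geometries and change the method. Side by side, the barrier in electronic energy above the reactant at its lowest located minimum in the gas phase, always with the saddle point and the minima on both sides as optimised at B3LYP-D3(BJ)/def2-SVP, comes to 33.4 kcal/mol at B3LYP-D3(BJ)/def2-SVP, 40.3 kcal/mol at PBE0-D3(BJ)/def2-TZVP, 40.4 kcal/mol at ωB97X-D/def2-SVP and 41.3 kcal/mol at ωB97M-V/def2-TZVP. Taking each level in turn, in electronic energy in the gas phase, the change from B3LYP-D3(BJ)/def2-SVP to PBE0-D3(BJ)/def2-TZVP//B3LYP-D3(BJ)/def2-SVP raises the barrier, counted from the reactant at its lowest located minimum, by 6.9 kcal/mol. Likewise, in electronic energy in the gas phase, the change from B3LYP-D3(BJ)/def2-SVP to ωB97X-D/def2-SVP//B3LYP-D3(BJ)/def2-SVP raises the barrier, counted from the reactant at its lowest located minimum, by 7.0 kcal/mol.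

What remains is the surrounding medium, starting with the polar continuum. For the two models of acetonitrile, going from the gas phase to a conductor-like polarizable continuum model of acetonitrile at B3LYP-D3(BJ)/def2-SVP, in electronic energy, lowers the barrier, counted from the reactant at its lowest located minimum, by 1.4 kcal/mol, and going from the gas phase to the SMD (solvation model based on density) continuum model of acetonitrile at B3LYP-D3(BJ)/def2-SVP, in electronic energy, lowers the barrier, counted from the reactant at its lowest located minimum, by 1.3 kcal/mol. We turn to toluene on the board. Here going from the gas phase to a conductor-like polarizable continuum model of toluene at B3LYP-D3(BJ)/def2-SVP, in electronic energy, moves the barrier, counted from the reactant at its lowest located minimum, by 0.7 kcal/mol, which counts as about the same, and going from the gas phase to the SMD (solvation model based on density) continuum model of toluene at B3LYP-D3(BJ)/def2-SVP, in electronic energy, moves the barrier, counted from the reactant at its lowest located minimum, by 0.9 kcal/mol, which counts as about the same.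

And where does the step lead? The step has a reaction energy of 7.7 kcal/mol in electronic energy between the minima at the two ends of the path at B3LYP-D3(BJ)/def2-SVP in the gas phase. It also has a reaction energy of 17.6 kcal/mol in electronic energy between the minima at the two ends of the path at ωB97M-V/def2-TZVP//B3LYP-D3(BJ)/def2-SVP in the gas phase.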